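Start with what the drawing shows. In the diene `CO/[CH:8]=[CH:2]/[CH:5]=[CH2:1]` a methoxy group sits on C8, while C1 at the other end is an unsubstituted methylene carbon. In the alkene `N#C/[CH:6]=[CH:3]/Cl` the cyano group stands on C6 and the chlorine on C3. The product `CO[C@@H:8]1[CH:2]=[CH:5][CH2:1][C@@H:6](C#N)[C@@H:3]1Cl` is a six-membered carbocycle.

Which bonds have to change to get there? C1-C6 forms and C8-C3 forms, so the methoxy-bearing carbon ends up next to the chlorine-bearing one, and the methylene carbon next to the cyano-bearing one. C1-C5 drops to a single bond, C2-C8 drops to a single bond, and C6-C3 drops to a single bond. C5-C2 rises to a double bond. At the saddle point the reacting atoms form a ring of six atoms, and the approach is exo.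

What has to be fixed before any energy means something? The convention: what follows is electronic energy at B3LYP-D3(BJ)/def2-SVP in the gas phase wherever nothing else is named, with each barrier counted from the separated molecules. The saddle point and the minima on both sides were optimised there, and every other level named below is a single point on those structures.

How high is the barrier at the geometry's own level? The calculation finds a barrier in electronic energy above the separated molecules at B3LYP-D3(BJ)/def2-SVP in the gas phase that comes to 14.5 kcal/mol.

What do the other levels give? The sceptic asks them one at a time. One single point yields a barrier in electronic energy above the separated molecules at B3LYP/6-31G(d)//B3LYP-D3(BJ)/def2-SVP in the gas phase that comes to 25.2 kcal/mol. The next has a barrier in electronic energy above the separated molecules at B3LYP-D3(BJ)/6-31G(d)//B3LYP-D3(BJ)/def2-SVP in the gas phase that comes to 14.1 kcal/mol. Then comes a barrier in electronic energy above the separated molecules at M06-2X/6-31G(d)//B3LYP-D3(BJ)/def2-SVP in the gas phase that comes to 16.5 kcal/mol. With the triple-zeta basis there is a barrier in electronic energy above the separated molecules at ωB97M-V/def2-TZVP//B3LYP-D3(BJ)/def2-SVP in the gas phase that comes to 20.7 kcal/mol. The remaining level returns a barrier in electronic energy above the separated molecules at ωB97X-D/def2-TZVP//B3LYP-D3(BJ)/def2-SVP in the gas phase that comes to 22.7 kcal/mol.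

And the reaction energy? At the geometry's own level the computed value is a -39.7 kcal/mol reaction energy in electronic energy between the separate, relaxed molecules of the two sides at B3LYP-D3(BJ)/def2-SVP in the gas phase. Among the single points, two are enough to quote: a -30.0 kcal/mol reaction energy in electronic energy between the separate, relaxed molecules of the two sides at B3LYP/6-31G(d)//B3LYP-D3(BJ)/def2-SVP in the gas phase, and a -46.8 kcal/mol reaction energy in electronic energy between the separate, relaxed molecules of the two sides at M06-2X/6-31G(d)//B3LYP-D3(BJ)/def2-SVP in the gas phase.

How far does each barrier stand from the one at the geometry's own level? The same order of levels serves. Set against B3LYP-D3(BJ)/def2-SVP, B3LYP/6-31G(d)//B3LYP-D3(BJ)/def2-SVP raises the barrier, counted from the separated molecules, by 10.8 kcal/mol, both in electronic energy in the gas phase. Set against B3LYP-D3(BJ)/def2-SVP, B3LYP-D3(BJ)/6-31G(d)//B3LYP-D3(BJ)/def2-SVP moves the barrier, counted from the separated molecules, by 0.4 kcal/mol, which counts as about the same, both in electronic energy in the gas phase. Set against B3LYP-D3(BJ)/def2-SVP, M06-2X/6-31G(d)//B3LYP-D3(BJ)/def2-SVP raises the barrier, counted from the separated molecules, by 2.0 kcal/mol, both in electronic energy in the gas phase. Set against B3LYP-D3(BJ)/def2-SVP, ωB97M-V/def2-TZVP//B3LYP-D3(BJ)/def2-SVP raises the barrier, counted from the separated molecules, by 6.3 kcal/mol, both in electronic energy in the gas phase. Set against B3LYP-D3(BJ)/def2-SVP, ωB97X-D/def2-TZVP//B3LYP-D3(BJ)/def2-SVP raises the barrier, counted from the separated molecules, by 8.3 kcal/mol, both in electronic energy in the gas phase.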